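Question: how high is the barrier of this step, and what does that one word stand for?

In the diene `[CH2:4]=[CH:8][C:5](=[CH2:7])C`, a methyl group sits on C5, which is joined to the terminal carbon C7 and, through C8, to the other terminal carbon C4. In the imine `C/[N:9]=[CH:2]/C1CC1`, C2 carries a cyclopropyl group and N9 carries a methyl group. The reaction as drawn is `C[C:5]([CH:8]=[CH2:4])=[CH2:7].C/[N:9]=[CH:2]/C1CC1>>C[C:5]1=[CH:8][CH2:4][C@H:2](C2CC2)[N:9](C)[CH2:7]1`.

The step drawn here, read from left to right, is a hetero-Diels-Alder reaction of a diene with a heterodienophile.

C4-C2 and C7-N9 form. C8-C5 rises to a double bond. C4-C8 drops to a single bond, as do C5-C7 and C2-N9. The drawn product holds a six-membered ring with one nitrogen. In the calculation the transition state is endo, and its reacting atoms form a ring of six atoms.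

The forecaster reasoned that the methyl group on N9 and the cyclopropyl group on C2 would push electron density toward the double bond. A wide gap between the diene's filled orbital and the imine's empty orbital was expected, and that should make the barrier noticeably greater than for an activated dienophile. The methyl group on C5 should help only a little. The forecaster assumed an added cost for the diene to reach its s-cis conformation. Trading two pi bonds for two sigma bonds should release much energy. The forecaster expected less release than in an all-carbon cycloaddition.

Unless something else is named, barriers are counted from the separated molecules and given in electronic energy, in the gas phase, at ωB97M-V/def2-TZVP//B3LYP-D3(BJ)/def2-SVP. For this saddle point the calculation gives a 30.0 kcal/mol barrier in electronic energy above the separated molecules at ωB97M-V/def2-TZVP//B3LYP-D3(BJ)/def2-SVP in the gas phase. The blind forecast of 29.0 kcal/mol for the barrier in electronic energy above the separated molecules at ωB97M-V/def2-TZVP//B3LYP-D3(BJ)/def2-SVP in the gas phase lies 1.0 kcal/mol under the calculated value and counts as a hit.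

The first step away from bare electronic energy brings in vibrations, and it leads to a 31.5 kcal/mol barrier in electronic energy with zero-point energy above the separated molecules at ωB97M-V/def2-TZVP//B3LYP-D3(BJ)/def2-SVP in the gas phase. Next comes a 30.7 kcal/mol barrier in enthalpy above the separated molecules at ωB97M-V/def2-TZVP//B3LYP-D3(BJ)/def2-SVP in the gas phase. Then comes a 44.5 kcal/mol barrier in free energy (harmonic, 1 atm) above the separated molecules at ωB97M-V/def2-TZVP//B3LYP-D3(BJ)/def2-SVP in the gas phase. Stated as a shift, the barrier, counted from the separated molecules, rises by 14.5 kcal/mol when free energy (harmonic, 1 atm) takes the place of electronic energy at B3LYP-D3(BJ)/def2-SVP in the gas phase.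

The treatment of low modes after Grimme gives each vibration an entropy between that of a harmonic oscillator and that of a free rotor, closer to the rotor the softer the vibration, while zero-point energy and enthalpy stay harmonic. That treatment yields a 45.1 kcal/mol barrier in free energy (low modes after Grimme, 1 atm) above the separated molecules at ωB97M-V/def2-TZVP//B3LYP-D3(BJ)/def2-SVP in the gas phase. A change of standard state leads to a 42.6 kcal/mol barrier in free energy (harmonic, 1 M) above the separated molecules at ωB97M-V/def2-TZVP//B3LYP-D3(BJ)/def2-SVP in the gas phase. With the low modes treated in the same way, the calculation has a 43.2 kcal/mol barrier in free energy (low modes after Grimme, 1 M) above the separated molecules at ωB97M-V/def2-TZVP//B3LYP-D3(BJ)/def2-SVP in the gas phase.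

The remaining question is the method applied to one fixed set of structures: on the geometries optimised at B3LYP-D3(BJ)/def2-SVP, the saddle point's and those of the minima on both sides, the barrier in electronic energy above the separated molecules in the gas phase comes to 23.6 kcal/mol at B3LYP-D3(BJ)/def2-SVP, 29.3 kcal/mol at M06-2X/def2-TZVP, 21.5 kcal/mol at PBE0-D3(BJ)/def2-SVP, 26.8 kcal/mol at ωB97X-D/def2-SVP and 30.0 kcal/mol at ωB97M-V/def2-TZVP. Seen from the geometry's own level, in electronic energy in the gas phase, the change from B3LYP-D3(BJ)/def2-SVP to M06-2X/def2-TZVP//B3LYP-D3(BJ)/def2-SVP raises the barrier, counted from the separated molecules, by 5.7 kcal/mol. In the second comparison, in electronic energy in the gas phase, the change from B3LYP-D3(BJ)/def2-SVP to PBE0-D3(BJ)/def2-SVP//B3LYP-D3(BJ)/def2-SVP lowers the barrier, counted from the separated molecules, by 2.1 kcal/mol. In the third, in electronic energy in the gas phase, the change from B3LYP-D3(BJ)/def2-SVP to ωB97X-D/def2-SVP//B3LYP-D3(BJ)/def2-SVP raises the barrier, counted from the separated molecules, by 3.2 kcal/mol.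

The step leads to the ring. The calculation has a reaction energy of -33.0 kcal/mol in electronic energy between the separate, relaxed molecules of the two sides at ωB97M-V/def2-TZVP//B3LYP-D3(BJ)/def2-SVP in the gas phase. The blind forecast of -33.0 kcal/mol for the reaction energy in electronic energy between the separate, relaxed molecules of the two sides at ωB97M-V/def2-TZVP//B3LYP-D3(BJ)/def2-SVP in the gas phase is exactly the calculated value and counts as a hit. The path shows a reaction energy of -29.8 kcal/mol in electronic energy between the minima at the two ends of the path at ωB97M-V/def2-TZVP//B3LYP-D3(BJ)/def2-SVP in the gas phase. The geometry's own level shows a reaction energy of -28.2 kcal/mol in electronic energy between the minima at the two ends of the path at B3LYP-D3(BJ)/def2-SVP in the gas phase.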